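Reading the groups off `O/[CH:7]=[CH:8]\O[CH:1]=[CH2:9].C=[CH:6]N>>C=[C:6](N)[CH:7](O)[CH:8]1O[CH:1]1[CH3:9]`: a hydroxyl group sits on C7, an amino group sits on C6, and one ether oxygen joins C8 to C1. C7 and C8 share a double bond, and so do C1 and C9, with C9 a methylene end. C6 carries H6 and has a double bond to a methylene end of its own. C7, C8 and C1 each bear one hydrogen. On the product side, C7 is bonded to C6, to C8 and to its hydroxyl group. C8, C1 and the ether oxygen make a three-membered ring, C9 is a methyl group holding the former H6, and C6 keeps its amino group and its double bond to the methylene end.

So the drawn changes are these: C7-C6 forms, C8-C1 forms and C9-H6 forms, and C6-H6 breaks. C8-C7 drops to a single bond, and C1-C9 drops to a single bond. Going round the reacting atoms gives C9, H6, C6, C7, C8 and C1: they form a ring of six atoms at the transition state.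

What would one expect from the structures alone? The forecaster reasoned that the carbon-hydrogen bond at C6 was a strong vinylic one and that moving H6 would cost a great deal. It argued that C7 and C6 were two electron-rich carbons and that joining them would give little stabilization. The forecaster thought that the amino and hydroxyl groups would help only modestly. Closing the three-membered ring was thought to add further cost. It expected a very high barrier from all of this. The forecaster assumed that the bond changes could not all be synchronous. It expected the loosening of C6-H6 to come before the arrival of H6 at C9, and it pictured a path in two stages around the one transition state. With bond making and bond breaking both partly advanced, the transition state should be central.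

Now the calculation. What follows is electronic energy at B3LYP-D3(BJ)/def2-SVP in the gas phase wherever nothing else is named, with each barrier counted from the complex of the two partners. Also, by bond order is meant the Wiberg bond order in the IAO basis, by charge the IAO charge.

Four bonds carry the story: C9-H6, C7-C6, C8-C1 and C6-H6. Keep an eye on the length and the bond order of each, and on the energy beside them. Where do they stand near the start of the stretch in which the bonds change? 3% into the stretch of the path in which the bonds change, the electronic energy at B3LYP-D3(BJ)/def2-SVP in the gas phase stands at 27.0 kcal/mol above the complex of the two partners; C9-H6 is 1.92 Å long (bond order 0.05), C7-C6 is 2.56 Å long (0.03), C8-C1 is 2.06 Å long (0.08), C6-H6 is 1.08 Å long (0.88).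

Next, the top of the climb. Where on the path does the transition state lie? The transition state comes at 52% of the stretch of the path in which the bonds change. The blind forecast that the transition state would be central holds: judged by how far the bond changes have come, the transition state is central.

How high is the top? The calculation gives a 61.7 kcal/mol barrier in electronic energy above the complex of the two partners at B3LYP-D3(BJ)/def2-SVP in the gas phase, with a 65.9 kcal/mol barrier in electronic energy above the complex of the two partners at ωB97M-V/def2-TZVP//B3LYP-D3(BJ)/def2-SVP in the gas phase right beside it. As for that height, the blind forecast of 62.0 kcal/mol for the barrier in electronic energy above the complex of the two partners at B3LYP-D3(BJ)/def2-SVP in the gas phase was 0.3 kcal/mol too high, which counts as a hit.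

Same four bonds again, now at the saddle point. 52% into the stretch of the path in which the bonds change, the electronic energy at B3LYP-D3(BJ)/def2-SVP in the gas phase stands at 61.7 kcal/mol above the complex of the two partners; C9-H6 is 1.49 Å long (bond order 0.36), C7-C6 is 2.18 Å long (0.35), C8-C1 is 1.66 Å long (0.65), C6-H6 is 1.27 Å long (0.57). At 52% of that stretch the path is not yet at its end: the energy there lies 75.9 kcal/mol above the minimum at the product end of the path. The step comes with a reaction energy of -14.2 kcal/mol in electronic energy between the minima at the two ends of the path at B3LYP-D3(BJ)/def2-SVP in the gas phase.

How do the four compare at the saddle point? C9-H6, C7-C6 and C6-H6 are about equally far along at the transition state, and C8-C1 is further along than C9-H6 at the transition state.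

The hydrogen transfer needs its own note: the blind forecast that C6-H6 would change before C9-H6 along the path stays open: the calculation does not settle it. The forecast that the path would run in two stages does not hold: the path has a single stage.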